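`COC(OC)[C@@H:5]([C:9]#[CH:1])[O:7][CH:4]=[CH2:8]`

C8-C1 and O7-C5 are the bonds at stake in `COC(OC)[C@@H:5]([C:9]#[CH:1])[O:7][CH:4]=[CH2:8]>>COC(OC)[CH:5]=[C:9]=[CH:1][CH2:8][CH:4]=[O:7]`. The step drawn here, read from left to right, is a propargyl Claisen-type [3,3]-sigmatropic rearrangement to an allene. In the reactant, C5 is a stereocentre with four different substituents: a hydrogen, the oxygen O7, the ethynyl group made up of C9 and C1, and a dimethoxymethyl group, whose acetal carbon bears two methoxy groups. O7 links C5 to a vinyl group, in which C4 bears one hydrogen and is double-bonded to C8, a methylene end. C9 and C1 are joined by a triple bond, and C1, the terminal alkyne carbon, bears one hydrogen. The atoms C8, C4, O7, C5, C9 and C1 make up an unbranched chain, and its two ends, C8 and C1, share no bond in the reactant. The acetal carbon stands outside this chain and stays bonded to C5 and to both methoxy groups throughout. C8-C1 forms between the methylene end and the terminal alkyne carbon. O7-C5 breaks, which detaches O7 from the stereocentre. C8-C4 drops to a single bond and C4-O7 rises to a double bond. C5-C9 rises to a double bond and C9-C1 drops to a double bond. At the saddle point the six reacting atoms form a ring. The product is an open chain with an aldehyde at one end, in which C4 bears O7 as its carbonyl oxygen and C8 is a methylene group joining C4 to C1. The allene unit is new: C5, C9 and C1 are linked by two double bonds, with C5 bearing a hydrogen and the dimethoxymethyl group, and C1 bearing a hydrogen and C8. Counted from the reactant at its lowest located minimum: electronic energies, gas phase, geometries from B3LYP-D3(BJ)/def2-SVP throughout. At M06-2X/def2-TZVP this step's barrier is 31.8 kcal/mol, at ωB97M-V/def2-TZVP 30.9 kcal/mol: a move by -0.9 kcal/mol. Eight of ten of the 112 steps of its class computed alike show a move between -1.8 kcal/mol and -0.9 kcal/mol, with a median of -1.2 kcal/mol: this step lies at the upper edge of that span. For a next step of this class computed alike: add the class's median to the barrier at M06-2X/def2-TZVP and allow for 0.6 kcal/mol: so near the sum came to the barrier at ωB97M-V/def2-TZVP in eight of ten or more of these steps. This step's own sum, 30.6 kcal/mol, misses its barrier at ωB97M-V/def2-TZVP by 0.3 kcal/mol: within the allowance.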